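In the reaction `c1(ccc(Oc2ccccc2CC)c([c:2]1)N(C[CH:1]=[CH2:3])C(Nc1ccc(cc1)C)=O)-c1cc(C(O)=O)c(cc1)OC>>O=C(N1C[CH:1][CH2:3][c:2]2c1c(Oc1c(CC)cccc1)ccc2-c1ccc(c(C(=O)O)c1)OC)Nc1ccc(C)cc1`, the radical carbon C2 stands in an aryl ring, between a carbon bearing an aryl group with methoxy and carboxylic acid substituents and a carbon bonded to nitrogen. That nitrogen carries a urea group with a methylphenyl ring, together with the allyl group, in which C1 is the inner alkene carbon and C3 the terminal one. The ring carbon beyond the nitrogen-bearing carbon holds an ethylphenoxy group. One bond forms, C3-C2, while C3-C1 becomes a single bond and C1 carries the radical in the product.

As drawn, the step is a six-membered ring closure by an aryl radical onto an allyl group.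

The forecaster reasoned that aryl radicals are very reactive because the unpaired electron sits in an in-plane orbital. Their additions to alkenes should have very low intrinsic barriers, so the transition state should be early. The forecaster expected the tether to be the main cost, since C3 would have to reach around to the radical orbital in the ring plane. It reasoned that the barrier should lie above that of an intermolecular addition. The forming bond should stay long at the saddle point, perhaps slightly compressed by the tether.

The alkene of the reactant appears with C3-C1 of length 1.33 Å at the path's reactant end. The optimised saddle point shows C3-C2 of length 2.29 Å at the transition state and C3-C1 measuring 1.35 Å at the transition state. The forecast of 2.32 Å for C3-C2 lay 0.03 Å too long. The product has C3-C2 of length 1.51 Å in the path's last minimum and C3-C1 measuring 1.49 Å at the product end.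

The measure is gas-phase electronic energy, from the starting minimum.

Energies and structures were produced by OrbMol v2 (a neural network potential).

The step faces a 5.1 kcal/mol barrier. The blind guess of 8.0 kcal/mol for the barrier lay 2.9 kcal/mol too high. For the energy balance of the step, the computation shows a -37.8 kcal/mol reaction energy from one end of the path to the other. A single initial conformer lies behind the barrier. The potential was trained to match ωB97M-V/def2-TZVPD.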